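Two bonds have to be made in `CC/[CH:1]=[N+:4](/C)[CH2-:6].C1COC([C:3]#[CH:5])O1>>CC[C@@H:1]1[N:4](C)[CH2:6][CH:5]=[C:3]1C1OCCO1`: C1-C3 and C6-C5. Nothing is broken outright, but C1-N4 drops to a single bond, and C3-C5, a triple bond, drops to a double bond.

Read the left-hand partner atom by atom. C1 carries the ethyl group and a hydrogen and is double-bonded to N4, which carries a methyl group and the positive charge. N4 also holds C6, a methylene end with the negative charge. In the right-hand partner, C3 carries a five-membered ring with two oxygens, and C5 is the other end of the triple bond, with its hydrogen. So the two carbons on either side of N4 meet the two ends of the triple bond: C1 bonds to C3, the carbon with the oxygen ring, and C6 bonds to C5. The new ring runs C1, N4, C6, C5, C3, with the double bond between C3 and C5, and both formal charges are gone. The step drawn here, read from left to right, is a 1,3-dipolar cycloaddition of an azomethine ylide to an alkyne.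

The saddle point and the minima on both sides were optimised at B3LYP-D3(BJ)/def2-SVP, and at the saddle point the reacting atoms C1, C3, C5, C6 and N4 form a ring of five atoms. Every other level here is a single point on those structures. Two things are open for anyone planning with this step. How high is the barrier to closing this ring? And how much does that number differ from level to level? What follows is electronic energy at B3LYP-D3(BJ)/def2-SVP in the gas phase, with each barrier counted from the complex of the two partners, wherever nothing else is named.

Start with the differences, and with the basis set alone, keeping the same functional. Set against B3LYP-D3(BJ)/def2-SVP, B3LYP-D3(BJ)/def2-TZVP//B3LYP-D3(BJ)/def2-SVP moves the barrier, counted from the complex of the two partners, by 0.9 kcal/mol: the two values count as about the same; both barriers are in electronic energy in the gas phase. Two further levels change the functional and the basis set in one go. Set against B3LYP-D3(BJ)/def2-SVP, M06-2X/6-311+G(d,p)//B3LYP-D3(BJ)/def2-SVP raises the barrier, counted from the complex of the two partners, by 1.3 kcal/mol; both barriers are in electronic energy in the gas phase. For the third single point, set against B3LYP-D3(BJ)/def2-SVP, ωB97M-V/def2-TZVP//B3LYP-D3(BJ)/def2-SVP raises the barrier, counted from the complex of the two partners, by 1.1 kcal/mol; both barriers are in electronic energy in the gas phase.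

How high, then, is the saddle point at each level? The geometry's own level has a barrier of 2.6 kcal/mol in electronic energy above the complex of the two partners at B3LYP-D3(BJ)/def2-SVP in the gas phase. In the same order, the single points give a barrier of 3.5 kcal/mol in electronic energy above the complex of the two partners at B3LYP-D3(BJ)/def2-TZVP//B3LYP-D3(BJ)/def2-SVP in the gas phase and a barrier of 3.9 kcal/mol in electronic energy above the complex of the two partners at M06-2X/6-311+G(d,p)//B3LYP-D3(BJ)/def2-SVP in the gas phase. Last comes a barrier of 3.7 kcal/mol in electronic energy above the complex of the two partners at ωB97M-V/def2-TZVP//B3LYP-D3(BJ)/def2-SVP in the gas phase.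

Now the other end of the path, the product with C1-C3 and C6-C5 in place. The geometry's own level gives the step a -80.4 kcal/mol reaction energy in electronic energy between the minima at the two ends of the path at B3LYP-D3(BJ)/def2-SVP in the gas phase. The first two single points give a -74.3 kcal/mol reaction energy in electronic energy between the minima at the two ends of the path at B3LYP-D3(BJ)/def2-TZVP//B3LYP-D3(BJ)/def2-SVP in the gas phase and a -79.5 kcal/mol reaction energy in electronic energy between the minima at the two ends of the path at M06-2X/6-311+G(d,p)//B3LYP-D3(BJ)/def2-SVP in the gas phase. The third gives a -83.7 kcal/mol reaction energy in electronic energy between the minima at the two ends of the path at ωB97M-V/def2-TZVP//B3LYP-D3(BJ)/def2-SVP in the gas phase.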